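Bonds to make and break in `CC(C)(C)C1CC[C:4](=[O+:2][O-:1])CC1>>CC(C)(C)C1CC[C:4]2(CC1)[O:2][O:1]2`: C4-O1 forms, and no bond breaks. C4-O2 drops to a single bond. The oxygen-oxygen bond is drawn single on both sides. The step drawn here, read from left to right, is a closure of a carbonyl oxide to a dioxirane.

Back to the left side for a closer read: O2 carries the formal positive charge and O1 the formal negative one. Besides O2, C4 holds only its two ring neighbours, both methylene carbons. The ring is six-membered, and a tert-butyl group stands on the ring carbon opposite the one carrying the oxygens. The product has a three-membered ring of one carbon and two oxygens, spiro to the six-membered ring.

Open points for these notes: how close are O1 and C4 at the saddle point, how much of the C4-O2 double bond is left there, does charge move, how high is the climb, and where does the step end?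

Start with distance: the calculation finds C4-O1 at 2.02 Å at the transition state, and the finished ring has C4-O1 at 1.40 Å at the product end of the path. The charges are IAO charges and the bond orders are of Wiberg's kind, in the IAO basis, at B3LYP-D3(BJ)/def2-SVP. The two bonds in play come out as C4-O1 with a bond order of 0.34 at the transition state and C4-O2 with a bond order of 1.35. C4-O1 stands at 7% of its change in bond order, and the saddle point is early. The path runs in one stage.

Does charge move between the two atoms being joined? Begin from C4 with a charge of 0.30 e at the reactant end of the path and O1 with a charge of -0.46 e. Then comes C4 with a charge of 0.43 e at the transition state, beside O1 with a charge of -0.45 e.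

Now the height of the climb. The setting, unless another is named: electronic energy, PBE0-D3(BJ)/def2-TZVP//B3LYP-D3(BJ)/def2-SVP, the gas phase, with a barrier measured from the reactant at its lowest located minimum. The calculation gives a 22.1 kcal/mol barrier in electronic energy above the reactant at its lowest located minimum at PBE0-D3(BJ)/def2-TZVP//B3LYP-D3(BJ)/def2-SVP in the gas phase. Does a continuum medium move that number? The barrier, counted from the reactant at its lowest located minimum, moves by 0.5 kcal/mol on the way from the gas phase into the SMD (solvation model based on density) continuum model of acetonitrile, at B3LYP-D3(BJ)/def2-SVP, in electronic energy: the two values count as about the same. For the other solvent, the barrier, counted from the reactant at its lowest located minimum, moves by 0.3 kcal/mol on the way from the gas phase into the SMD (solvation model based on density) continuum model of toluene, at B3LYP-D3(BJ)/def2-SVP, in electronic energy: the two values count as about the same.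

Last open point, where the step ends: it closes with a reaction energy of -22.6 kcal/mol in electronic energy between the reactant and the product, each at its lowest located minimum at PBE0-D3(BJ)/def2-TZVP//B3LYP-D3(BJ)/def2-SVP in the gas phase.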